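Straight from the drawing: `C[C:4]1(C)[CH:1]=[CH:5][CH:7]=[C:9](c2ccc(C#N)cc2)[S:3]1>>C[C:4](C)=[CH:1]/[CH:5]=[CH:7]\[C:9](c1ccc(C#N)cc1)=[S:3]`. Two methyl groups sit on C4, the saturated ring carbon, and S3 is bonded directly to it. On the other side of S3, C9 bears a phenyl ring with a cyano group para to the point of attachment. The ring neighbours C1 and C7 each carry one hydrogen, as does C5, and S3 itself bears no group. The reactant is a six-membered ring of one sulfur atom and five carbon atoms, with two double bonds in the ring. These two are C1-C5 and C7-C9, which leaves C4, between S3 and C1, as the one ring carbon with four single bonds. In the reaction S3-C4 breaks and the ring opens to a chain. C1-C5 and C7-C9 each drop to a single bond. C4-C1, C5-C7 and S3-C9 each rise to a double bond. What is new in the product: S3 is a terminal thiocarbonyl sulfur on C9, C4 is the end of a carbon-carbon double bond, and the double bond C5-C7 in the middle of the chain is cis.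

The numbers of 37 reactions of our own computing, each, as drawn, a six-electron ring opening of a 2H-thiopyran, in which the bond from sulfur to the saturated ring carbon breaks, to an open-chain thiocarbonyl compound with a cis middle double bond, stand together on a card (a summary in numbers, counted over reactions of one class) of this reaction's class; they all start from 2,2-dimethyl-2H-thiopyran, a 2,2-dimethyl-2H-thiopyran with one further group at position 3, 4, 5 or 6, or a 2H-thiopyran whose only group stands at position 6. Energies are electronic energies at ωB97M-V/def2-TZVP//B3LYP-D3(BJ)/def2-SVP in the gas phase; a barrier counts from the minimum at the reactant end of the path. From 30.2 kcal/mol to 32.4 kcal/mol run the middle eight tenths of the card's barriers; the median of all is 31.6 kcal/mol. For a member left out, the estimate by the others' median lies 1.2 kcal/mol from its calculated barrier on the mean; it comes within two kcal/mol for 89% of the members. For this reaction, left out of the count, the card says 31.6 kcal/mol. The barrier that the calculation finds for this reaction is 31.2 kcal/mol. Held against the range that eight in ten of the card's barriers fill, this barrier lies inside it. By 0.4 kcal/mol the estimate is too high: a miss smaller than the card's mean error, 1.2 kcal/mol. At the saddle point, eight of ten of the card's reactions show S3-C4 at 2.61 Å to 2.70 Å; estimate 2.65 Å, calculation 2.64 Å.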